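The forecaster had the structures and the bonds that change in front of it, plus the level, the medium and what was asked, and it had no number of the calculation. The step as drawn: `c1(-c2nnc(s2)N)ccc(-c2n3cc(ncc3nc2)C(N(C)[c:6]2ccc([cH:7][cH:4]2)C#N)=O)cc1.[CH3:3]>>c1(ccc(cc1)-c1n2cc(ncc2nc1)C(=O)N([C:6]1C=CC(=[CH:7][C@H:4]1[CH3:3])C#N)C)-c1nnc(N)s1`

The step is an attack of a small carbon radical at a ring carbon of a six-membered aromatic ring.

Reading the drawing: C3 is the methyl carbon. C4 is a ring carbon bearing hydrogen, flanked by C6 and C7, and C6 carries the amide nitrogen. The cyano group stands on the ring carbon bonded to C7, para to C6. In the product C4 holds the methyl group and one hydrogen, and the radical is drawn on C6. C4-C3 is the new bond, and C6-C4 and C4-C7 each drop to a single bond.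

The forecaster reasoned that attack on the ring would cost it its aromatic stabilization. It reasoned that spin would land on C6, on C7 and on the carbon para to C4. The forecaster thought the amide nitrogen could offer some help at C6 with its lone pair largely tied up by the carbonyl group. The forecaster assumed the amide would be twisted out of the ring plane, and that this would limit the help further. The forecaster judged that the cyano group would stand on a carbon without significant spin and could only pull inductively on a mildly nucleophilic methyl radical. The forecaster concluded that C4 would be slightly more reactive than a carbon of unsubstituted benzene. The forecaster argued that the loss of translational and rotational entropy on combining two species would be the largest contribution to the free energy barrier. The forecaster pictured an early transition state with the methyl group only slightly pyramidalized. It reasoned that C4-C3 would be long there.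

Now the calculation. Gas-phase free energy (298 K, 1 atm, low modes after Grimme) is meant, counted from the separated molecules. Energies and structures were produced by OrbMol v2, which is a neural network potential.

Across the step the calculation puts a reaction energy of -3.6 kcal/mol between the isolated, relaxed molecules of the two sides. For the climb itself it has a 20.3 kcal/mol barrier. The blind forecast of 16.0 kcal/mol for the barrier lay 4.3 kcal/mol too low. The barrier is that of one starting conformer.

On to the geometry, with the two ring bonds at C4. The optimised structures have a C6-C4 distance of 1.39 Å at the reactant end of the path, C6-C4 measuring 1.42 Å at the saddle point and C6-C4 measuring 1.50 Å at the path's product end. On the C7 side there is C4-C7 measuring 1.38 Å in the path's first minimum, C4-C7 measuring 1.41 Å at the saddle point and C4-C7 measuring 1.50 Å at the product end.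

Now the new bond. The calculation yields C4-C3 at 1.54 Å at the path's product end and C4-C3 measuring 2.19 Å at the saddle point. The forecast of 2.30 Å for C4-C3 ended up 0.11 Å too long. The potential was trained to match ωB97M-V with def2-TZVPD. A fit to DFT on related steps raised the energy of the separated reactants by four tenths of a kcal/mol.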